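How high is the barrier for this ring to leave its chair? Let us begin with the drawing, `c1cc(ccc1)C(c1ccccc1)(c1ccccc1)[NH:2][CH:3]1[CH2:4][CH2:6][CH2:7][CH2:5][CH2:1]1`, and read it before touching any energy. The neural network potential OrbMol v2 yielded both energies and geometries. Follow the labels around the ring: C3 bonds to C1 and C4, C1 to C5, C4 to C6, and C7 sits between C5 and C6, on the far side from C3. Every ring atom is a saturated carbon, and C3 alone bears a substituent. That substituent is the amine nitrogen N2, which carries one hydrogen and links the ring to a carbon holding three phenyl rings. Those phenyl rings stay outside the moving part; the atoms that fold are the ring's own, C3-C1-C5-C7-C6-C4. The motion is a cyclohexane ring passing out of its chair. The drawing leaves some matters open. Which way does N2 point from C3 at the start? What shape does the ring reach at the end of the step, and how far does it pucker on the way? N2 on C3 is equatorial in the starting chair. The ring sets out as a chair and finishes as a twist-boat. The potential aims to copy ωB97M-V/def2-TZVPD. The ring's puckering amplitude moves from 0.57 Å through 0.60 Å in the transition state to 0.80 Å. Now for the energies. Gas-phase electronic energy is meant, counted from the starting form, if nothing else is said. Here is the answer to your question: the ring faces a barrier of 11.0 kcal/mol in electronic energy, alongside a barrier of 10.9 kcal/mol in free energy at 298 K, low modes treated after Grimme. The path started from one initial conformer. The end lies 5.6 kcal/mol above the start in electronic energy. The free energy of the step at 298 K comes to 5.5 kcal/mol. The twist-boat faces a barrier of 5.4 kcal/mol in electronic energy for the way back. Other ways out of this chair, and the other chair, were not computed.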